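`CO[C:7](NC[CH3:9])=[O:4]`

Two bonds have to be made, C9-C7 and O4-H9, and one bond, C9-H9, has to be broken; C7-O4, drawn double in the reactant, drops to a single bond. The reactant `CO[C:7](NC[CH3:9])=[O:4]` is an open chain. Its carbonyl carbon C7 carries a methoxy group, the oxygen O4 and a nitrogen, and that nitrogen bears an ethyl group whose terminal carbon is C9. H9 is one of the hydrogens on C9. In the product `CO[C@:7]1([OH:4])NC[CH2:9]1` C9 is bonded to C7, so a ring has closed that holds C7, the nitrogen and the two carbons of the former ethyl group. O4 now carries the former H9 as a hydroxyl group on C7, next to the methoxy group. All of this happens in the same step: `CO[C:7](NC[CH3:9])=[O:4]>>CO[C@:7]1([OH:4])NC[CH2:9]1`.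

At the saddle point the reacting atoms C7, O4, H9 and C9 form a ring of four atoms. The hydrogen passes from carbon to oxygen across this ring while the two carbons join.

The saddle point and the minima on both sides were optimised at B3LYP-D3(BJ)/def2-SVP, and every other level enters as a single point on those structures. How high is the barrier of this step? By how much does the number differ when another level is applied to the same structures? A convention comes before any energy: what follows is electronic energy at B3LYP-D3(BJ)/def2-SVP in the gas phase wherever nothing else is named, with each barrier counted from the minimum at the reactant end of the path.

The shift is told ahead of the barriers. According to the calculation, in electronic energy in the gas phase, the change from B3LYP-D3(BJ)/def2-SVP to ωB97M-V/def2-TZVP//B3LYP-D3(BJ)/def2-SVP moves the barrier, counted from the minimum at the reactant end of the path, by 0.6 kcal/mol, which counts as about the same.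

Now the barriers themselves, level by level: with the saddle point and the minima on both sides kept as optimised at B3LYP-D3(BJ)/def2-SVP, the barrier in electronic energy above the minimum at the reactant end of the path in the gas phase comes to 94.1 kcal/mol at B3LYP-D3(BJ)/def2-SVP, 95.2 kcal/mol at B3LYP/def2-SVP and 93.6 kcal/mol at ωB97M-V/def2-TZVP.

The energy of the ring product against the open chain is a separate question. The geometry's own level yields a 42.5 kcal/mol reaction energy in electronic energy between the minima at the two ends of the path at B3LYP-D3(BJ)/def2-SVP in the gas phase. The single point with the dispersion term left out returns a 43.5 kcal/mol reaction energy in electronic energy between the minima at the two ends of the path at B3LYP/def2-SVP//B3LYP-D3(BJ)/def2-SVP in the gas phase. The remaining single point comes to a 37.2 kcal/mol reaction energy in electronic energy between the minima at the two ends of the path at ωB97M-V/def2-TZVP//B3LYP-D3(BJ)/def2-SVP in the gas phase.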